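`CS[C:7]1=[CH:10][C@@H:8]2[O:11][C:1](=O)[C@@:5]1(F)[CH:9]=[CH:4]2`

As drawn, C5 bears a fluorine, C8 bears a hydrogen, and a methylthio group stands on C7, right next to C5: `CS[C:7]1=[CH:10][C@@H:8]2[O:11][C:1](=O)[C@@:5]1(F)[CH:9]=[CH:4]2>>O=[C:1]=[O:11].CS[c:7]1[c:5](F)[cH:9][cH:4][cH:8][cH:10]1`. The step drawn here, read from left to right, is a retro-Diels-Alder loss of carbon dioxide from the bicyclic adduct of a 2-pyrone and an alkyne. C5 and C8 are the two bridgeheads of the adduct. C5 is bonded to C1, the carbonyl carbon of the lactone bridge, and C8 is bonded to O11, the ring oxygen of that bridge. Two carbon bridges also link C5 and C8: one runs through C7 and C10, which share a double bond, and the other through C9 and C4, which share a double bond. C10, C9 and C4 each bear one hydrogen. These four carbons and the two bridgeheads make up a six-membered ring. In the step, two bonds break: C5-C1 and C8-O11. O11-C1 rises to a double bond, and C1 with its two oxygens is now carbon dioxide, `O=C=O`. The six-membered ring is now the benzene ring of `CS[c:7]1[cH:10][cH:8][cH:4][cH:9][c:5]1F`, where C5 bears the fluorine and C8 a hydrogen. In this class one molecule passes through the saddle point; level, geometries and harmonic frequencies: B3LYP-D3(BJ)/def2-SVP, gas phase; both barriers count from the reactant at its lowest located minimum. Vibrations keep half a quantum each even at absolute zero: the zero-point energy; its change on the way to the saddle point goes into the barrier. A correction of -1.6 kcal/mol leads from this step's barrier of 12.3 kcal/mol in electronic energy to 10.7 kcal/mol with zero-point energy. The class is counted over 356 steps: their median correction is -1.7 kcal/mol, and four in five of them fall between -1.9 kcal/mol and -1.5 kcal/mol; the step told here lies inside that range. The rule to carry over: electronic barrier less 1.7 kcal/mol gives the barrier with zero-point energy, within 0.2 kcal/mol for at least four in five counted steps. What the median correction gives here, 10.6 kcal/mol, misses the computed 10.7 kcal/mol by 0.1 kcal/mol: inside the margin.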